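What has to be made and what has to be broken in `CC(=O)C[N+:7]([B-:2](F)(F)[CH2:4][CH:6]=[CH2:3])=[CH2:5]>>CC(=O)C[N:7]([B:2](F)F)[CH2:5][CH2:3][CH:6]=[CH2:4]`? C3-C5 forms and C4-B2 breaks. Before trusting any number, a sceptic reads the structures. In the reactant B2 carries two fluorines and the allyl group through C4, and it is bonded to N7. Formal charges stand on both atoms, negative on B2 and positive on N7. N7 also holds a methylene linked to the ketone carbonyl, and C5 is a methylene end doubly bonded to N7. C3 is the terminal carbon of the allyl group. C6-C4 rises to a double bond, C3-C6 drops to a single bond, and N7-C5 drops to a single bond. The product carries no formal charges. As drawn, from left to right, this step is a transfer of the allyl group from boron to the imine carbon within the adduct of an allylborane with an imine, over a ring of six, giving an aminoborane.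

What is known about the saddle point, and where does its structure come from? Its geometry, and that of the minima on both sides, was optimised at B3LYP-D3(BJ)/def2-SVP; every other level here is a single point on those structures. At the saddle point the reacting atoms form a ring of six atoms, in a chair. Two things stay open. How high is the barrier? And how far does that figure depend on the level chosen? Every barrier here needs its terms named: unless something else is named, barriers are counted from the reactant at its lowest located minimum and given in electronic energy, in the gas phase, at B3LYP-D3(BJ)/def2-SVP.

Keep the functional and change the basis set: what does that do to the barrier? Set against B3LYP-D3(BJ)/def2-SVP, B3LYP-D3(BJ)/6-31G(d)//B3LYP-D3(BJ)/def2-SVP moves the barrier, counted from the reactant at its lowest located minimum, by 0.3 kcal/mol: the two values count as about the same; both barriers are in electronic energy in the gas phase. And with another basis set? Set against B3LYP-D3(BJ)/def2-SVP, B3LYP-D3(BJ)/def2-TZVP//B3LYP-D3(BJ)/def2-SVP raises the barrier, counted from the reactant at its lowest located minimum, by 1.2 kcal/mol; both barriers are in electronic energy in the gas phase. The sceptic next changes functional and basis set at once. Set against B3LYP-D3(BJ)/def2-SVP, M06-2X/6-311+G(d,p)//B3LYP-D3(BJ)/def2-SVP raises the barrier, counted from the reactant at its lowest located minimum, by 2.2 kcal/mol; both barriers are in electronic energy in the gas phase. One test remains, a new functional on the same basis set. Set against B3LYP-D3(BJ)/def2-SVP, PBE0-D3(BJ)/def2-SVP//B3LYP-D3(BJ)/def2-SVP lowers the barrier, counted from the reactant at its lowest located minimum, by 2.0 kcal/mol; both barriers are in electronic energy in the gas phase.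

A shift is only a difference, and the sceptic still has to ask what the barriers themselves are. Level after level on the same structures (the saddle point and the minima on both sides, from B3LYP-D3(BJ)/def2-SVP), the barrier in electronic energy above the reactant at its lowest located minimum in the gas phase reads 4.4 kcal/mol at B3LYP-D3(BJ)/def2-SVP, 4.1 kcal/mol at B3LYP-D3(BJ)/6-31G(d), 5.6 kcal/mol at B3LYP-D3(BJ)/def2-TZVP, 6.6 kcal/mol at M06-2X/6-311+G(d,p) and 2.4 kcal/mol at PBE0-D3(BJ)/def2-SVP.

The other end of the path needs the same check: what separates the product from the reactant? The calculation starts from a reaction energy that comes to -24.4 kcal/mol between the reactant and the product, each at its lowest located minimum, in electronic energy at B3LYP-D3(BJ)/def2-SVP in the gas phase. Next in the same order of levels stands a reaction energy that comes to -24.7 kcal/mol between the reactant and the product, each at its lowest located minimum, in electronic energy at B3LYP-D3(BJ)/6-31G(d)//B3LYP-D3(BJ)/def2-SVP in the gas phase. The other basis set brings a reaction energy that comes to -24.5 kcal/mol between the reactant and the product, each at its lowest located minimum, in electronic energy at B3LYP-D3(BJ)/def2-TZVP//B3LYP-D3(BJ)/def2-SVP in the gas phase. The change of functional and basis set at once brings a reaction energy that comes to -24.9 kcal/mol between the reactant and the product, each at its lowest located minimum, in electronic energy at M06-2X/6-311+G(d,p)//B3LYP-D3(BJ)/def2-SVP in the gas phase. The new functional on the same basis set brings a reaction energy that comes to -26.1 kcal/mol between the reactant and the product, each at its lowest located minimum, in electronic energy at PBE0-D3(BJ)/def2-SVP//B3LYP-D3(BJ)/def2-SVP in the gas phase.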